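Look first at what sits on the reacting atoms. In `[H]/N=[C:8](/C)[C:6](=C)N` the carbon C8 bears a methyl group and is doubly bonded to an imine nitrogen. Its neighbour C6 bears an amino group and is doubly bonded to a terminal methylene carbon. The second reactant, `[H]/[N:4]=[N:2]\[H]`, is small: two nitrogens, N4 and N2, each with one hydrogen, H4 and H2.

What has to change? Compare the reactants with the products `[H]/N=[CH:8]/C`, `C=[CH:6]N` and `[N:4]#[N:2]`. C8-H4 forms and C6-H2 forms. H4-N4 breaks, N2-H2 breaks, and C8-C6 breaks. The reacting atoms make a ring of six at the transition state.

What would you expect with no computer at hand? The forecaster reasoned that cleaving a bond between two carbons by hydrogen delivery should be much harder than delivery to a double bond. It argued that this bond should offer no lobes toward the incoming hydrogens, so that C8-C6 would have to stretch before the new bonds could help. The forecaster thought the link between imine carbon and enamine carbon would lose conjugation on cleavage, and it thought polarity might ease this somewhat. The forecaster expected a high barrier. It reasoned that release of dinitrogen should make the step strongly exothermic, so that H4-N4 would be moderately stretched and C8-H4 would still be long. The forecaster concluded that the loss of H4-N4 should be further along than the making of C8-H4.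

The RGD1 data set reports no path followed from this saddle point at a DFT level; it assigned the saddle point to this reaction with a trained classifier. The saddle point and the energies are the set's: electronic energies at B3LYP-D3/TZVP in the gas phase, each side as the set optimised it, each molecule on its own. Ours, at B3LYP-D3(BJ)/def2-SVP on the set's geometries, are the bond orders (Wiberg, IAO basis) and the IAO charges.

Now to the saddle point itself. On the H4 side you find C8-H4 measuring 1.59 Å at the transition state and H4-N4 measuring 1.17 Å. For the carbon contact, the forecast of 1.50 Å for C8-H4 was 0.09 Å too short, which counts as a hit. The forecast of 1.25 Å for H4-N4 was 0.08 Å too long, which counts as a hit. How do the two carbon-hydrogen contacts compare? C8-H4 at the transition state, 1.59 Å, is longer than C6-H2, 1.22 Å. On the nitrogen side, H4-N4 at the transition state, 1.17 Å, is shorter than N2-H2, 1.53 Å. The carbon-carbon bond shows up as C8-C6 measuring 1.74 Å at the transition state.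

How far has each hydrogen come? On H2: N2-H2 has made 66% of its change in bond order, and C6-H2 has made 63% of its change in bond order. On H4: H4-N4 has made 29% of its change in bond order, and C8-H4 has made 24% of its change in bond order. Setting one hydrogen beside the other, N2-H2 is further along than H4-N4 at the transition state. Concerning the two bonds to H4, the blind forecast that H4-N4 would be further along than C8-H4 at the transition state stays open: the calculation does not settle it. Where does the whole picture sit between the two sides? The saddle point is central.

How high is the climb? The calculation finds a barrier of 45.3 kcal/mol above the separate reactants. In kcal/mol terms, the blind forecast of 70.0 kcal/mol for the barrier was 24.7 kcal/mol too high. The two sides compare through a reaction energy that comes to -53.1 kcal/mol. For the way back you face a reverse barrier of 98.4 kcal/mol above the separate products.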